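The forecaster pictured a single four-centre event on seeing the two structures. It reasoned that the orbitals of the breaking sigma bond and of the alkene pi bond could overlap around such a ring only with a twist. The substituents were expected to help only slightly. The forecaster thought that cutting a bond between two trigonal carbons would cost extra, since conjugation across the amidine and acid groups would be given up. From all this the barrier was expected to be very high. The forecaster judged the reaction to be mildly downhill and reasoned that all three bond changes would have to be underway at the top, so it guessed a central transition state. For the lengths, it reasoned that bond formation at the substituted alkene carbon would trail the breaking event slightly, so the forming bond to the amidine carbon should be a little longer than the stretched breaking bond.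

What has to be known before any of this can be tested? The names come at the start: partner A is `[H]/N=[C:6](/N)[C:5](=O)O`, which bears C5 and C6, and partner B is `[CH2:9]=[CH:8]C`, which bears C8 and C9. As drawn, the reaction is `C[CH:8]=[CH2:9].[H]/N=[C:6](/N)[C:5](=O)O>>[H]/N=[C:6](/N)[CH:8](C)[CH2:9][C:5](=O)O`. C8-C6 forms, C9-C5 forms, and C5-C6 breaks, and the reacting atoms make a ring of four atoms at the transition state.

How long is the new link to the amidine carbon at the saddle point? The optimised structure has a C8-C6 distance of 2.33 Å at the transition state. On that distance, the forecast of 2.25 Å for C8-C6 is 0.08 Å shorter than the calculated value and counts as a hit.

How far has the old link between the two functional carbons been pulled out? It starts from a C5-C6 distance of 1.52 Å at the reactant end of the path. The saddle point shows a C5-C6 distance of 1.80 Å at the transition state. The forecast of 2.15 Å for C5-C6 is 0.35 Å longer than the calculated value.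

What of the remaining new bond, the one to the acid carbon? Here C9-C5 at the transition state, 1.59 Å, is shorter than C8-C6, 2.33 Å.

Lengths alone do not say how much bonding is present, and a definition is needed: bond orders are Wiberg bond orders in the IAO basis and charges are IAO charges, at B3LYP-D3(BJ)/def2-SVP. By that count C9-C5 has covered 84% of the way to its product bond order at the transition state, while C8-C6 has covered 18% of the way to its product bond order. For the breaking bond, C5-C6 has covered 35% of the way to its product bond order. The sequence is also available: along the path C9-C5 changes before C8-C6, and along the path C9-C5 changes before C5-C6. Where does that leave the saddle point as a whole? In the calculation, on average the three forming and breaking bonds stand at 46% of their change in bond order at the transition state. The blind forecast that the transition state would be central holds: the saddle point is central.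

Does charge move between the molecules? The computed charges say that partner B has given up 0.40 e of charge at the transition state.

Which motion carries the system over the top? The saddle point has a single imaginary frequency of 891i cm-1, and C5-C6 makes up 65% of the stretching of the three forming and breaking bonds in the imaginary mode.

Now the cost, which needs a convention: what follows is electronic energy at ωB97M-V/def2-TZVP on geometries from B3LYP-D3(BJ)/def2-SVP in the gas phase wherever nothing else is named, with each barrier counted from the separated molecules. What does each molecule pay to reach its shape at the top? As to bending the fragments, the electronic distortion energy of partner A at B3LYP-D3(BJ)/def2-SVP in the gas phase, 62.9 kcal/mol, is larger than that of partner B, 23.2 kcal/mol. Against this stands an electronic interaction energy of -17.1 kcal/mol between the two distorted partners at the transition state at B3LYP-D3(BJ)/def2-SVP in the gas phase. How high is the barrier itself? At the level of the geometries the calculation finds a barrier in electronic energy above the separated molecules at B3LYP-D3(BJ)/def2-SVP in the gas phase that comes to 68.9 kcal/mol. The single-point energy yields a barrier in electronic energy above the separated molecules at ωB97M-V/def2-TZVP//B3LYP-D3(BJ)/def2-SVP in the gas phase that comes to 72.2 kcal/mol. For this height, the blind forecast of 72.0 kcal/mol for the barrier in electronic energy above the separated molecules at ωB97M-V/def2-TZVP//B3LYP-D3(BJ)/def2-SVP in the gas phase lies 0.2 kcal/mol under the calculated value and counts as a hit.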